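`[C@H]([C@@H]1CC[C@H]([C@H]2[C@@H]1C=C(C)C=C2)C)(C)[C:8]([O-:4])=O.C[CH2:5][Br:2]`

The bonds we care about at this board are O4-C5 and C5-Br2, and here they stand in the drawn reaction: `[C@H]([C@@H]1CC[C@H]([C@H]2[C@@H]1C=C(C)C=C2)C)(C)[C:8]([O-:4])=O.C[CH2:5][Br:2]>>[C:8]([C@H](C)[C@@H]1CC[C@H]([C@@H]2C=CC(C)=C[C@@H]21)C)(=O)[O:4][CH2:5]C.[Br-:2]`. O4-C5 forms and C5-Br2 breaks. In kind, the step is a substitution of halide by a carboxylate.

Let us look at what sits on the reacting atoms. O4 is one of the two oxygens on C8, and it carries the formal negative charge in the substrate. C8 is joined to a carbon that bears a methyl group and a hydrogen, and that carbon is attached to the ring system. The substrate has two fused six-membered rings. C5 in the bromoethane bears Br2, two hydrogens and a methyl group.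

So we have some questions for the board. How close are O4 and C5 at the saddle, and how much of C5-Br2 remains there? What becomes of C8-O4, drawn as a single bond on both sides? Which partner gives electrons? And how high is the barrier?

We take the lengths now. The bromoethane has a C5-Br2 length of 1.99 Å at the reactant end. The saddle point shows O4-C5 at 2.08 Å and C5-Br2 at 2.45 Å in the transition state, with an angle O4-C5-Br2 of 163° at the transition state. In the ester we find O4-C5 of length 1.46 Å at the path's end.

Now we turn to the bonding, and a note for all of us: GFN2-xTB yielded charges and Wiberg bond orders. The transition state has O4-C5 with a bond order of 0.30 at the saddle point and C5-Br2 with a bond order of 0.53. On the carboxylate side we see C8-O4 with a bond order of 1.39.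

Then the electrons. The substrate has given up charge at the transition state, and the bromoethane has taken up charge at the transition state.

That leaves the height. The source of both geometries and energies is OrbMol v2 (a neural network potential). Here the scale is gas-phase electronic energy, from the complex of the two partners, save where noted. For this step the computation gives a barrier of 13.5 kcal/mol. A single starting conformer underlies the barrier. The potential approximates ωB97M-V in def2-TZVPD.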